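What sits on the reacting atoms? In the reactant `C[C:7](N)([NH2:3])[N:9](N)[CH2:6][CH2:8]C`, C7 is a saturated carbon that carries a methyl group, two amino groups and the nitrogen N9. One of those amino groups is N3, and H3 is one of its hydrogens. N9 bears an amino group of its own and a propyl chain, whose nearest carbon is C6. C8 comes next in the chain, and a methyl group closes it.

Which bonds have to change? The products are `[H]/[N:3]=[C:7](\C)N`, `N[N:9]=[CH2:6]` and `C[CH3:8]`. H3 is bonded to N3 in the reactant and to C8 in the product. N3-H3 breaks and C8-H3 forms. C7-N9 breaks, and C6-C8 breaks. C7-N3 rises to a double bond, and C6-N9 rises to a double bond. The six atoms N3, C7, N9, C6, C8 and H3 make up a ring at the transition state.

What would one expect from the structures alone? The forecaster reasoned that three single bonds, one of them a strong carbon-carbon bond, would have to loosen in one transition state. It reasoned that H3 would have to go to a saturated carbon with no acceptor character, so the barrier should be high. The forecaster thought that the amino groups on C7 and on N9 would help the carbon-nitrogen bond between them to break, which should keep the barrier below that of a plain homolysis. For the geometry, the forecaster argued that the ring would organise the hydrogen transfer best. It therefore expected N3-H3 to be clearly stretched and C6-C8 to be only partly broken, with N3-H3 expected to be the further along of the two.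

How long are the four bonds at the saddle point? The calculation gives C8-H3 at 1.90 Å and N3-H3 at 1.06 Å and C7-N9 at 2.37 Å and C6-C8 at 2.40 Å at the transition state. On the bond from nitrogen to hydrogen: the forecast of 1.35 Å for N3-H3 was 0.29 Å too long. On the carbon-carbon bond: the forecast of 2.05 Å for C6-C8 was 0.35 Å too short.

How far has each bond come? A word on the yardstick: the bond orders are of Wiberg's kind, in the IAO basis and the charges are IAO charges, at B3LYP-D3(BJ)/def2-SVP on the data set's geometries. For the hydrogen transfer, N3-H3 has made 18% of its change in bond order at the transition state, and C8-H3 has made 13% of its change in bond order. For the two skeletal bonds, C7-N9 has made 81% of its change in bond order, and C6-C8 has made 64% of its change in bond order. On the pair that was compared: the blind forecast that N3-H3 would be further along than C6-C8 at the transition state does not hold: C6-C8 is further along than N3-H3 at the transition state. The two bonds that become double show a C7-N3 bond order of 1.34 at the transition state and a C6-N9 bond order of 1.59.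

Where does the charge sit while H3 remains near N3? The calculation finds a charge of -0.54 e on C8 and a charge of 0.34 e on C7.

Which side does the saddle point look like? Averaged over the ring, the four forming and breaking bonds have made 44% of their change in bond order on average, and the transition state is central.

How high is the barrier? The convention comes before the numbers: unless something else is named, an energy here is an electronic energy at B3LYP-D3/TZVP in the gas phase, and a barrier is counted from the reactant as the data set optimised it on its own. The saddle point and the energies, at B3LYP-D3/TZVP, come from the RGD1 data set, which assigned the saddle point to this reaction with a trained classifier and reports no path followed from it at a DFT level; ours, on the data set's geometries, are the bond orders and charges, at B3LYP-D3(BJ)/def2-SVP. The calculation gives a barrier of 69.5 kcal/mol in electronic energy at B3LYP-D3/TZVP in the gas phase (above the reactant as the data set optimised it on its own). On that height: the blind forecast of 50.0 kcal/mol for the barrier in electronic energy at B3LYP-D3/TZVP in the gas phase (above the reactant as the data set optimised it on its own) was 19.5 kcal/mol too low.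

How do the two sides compare? The calculation gives a 14.0 kcal/mol reaction energy in electronic energy at B3LYP-D3/TZVP in the gas phase (between the molecules of the two sides, each as the data set optimised it on its own). For the way back it gives a reverse barrier in electronic energy at B3LYP-D3/TZVP in the gas phase (above the separate products, each as the data set optimised it on its own) that comes to 55.5 kcal/mol.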